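Begin with what is drawn: `O=C(NC[C:6]#[CH:8])[C@@H]1O[C@@]2(c3ccccc3)CN(C(c3ccccc3)c3ccccc3)C[C@@H]1O2.C1CCC([N:4]=[N+:3]=[N-:1])CC1>>O=C(NC[c:6]1[cH:8][n:1][n:3][n:4]1C1CCCCC1)[C@@H]1O[C@@]2(c3ccccc3)CN(C(c3ccccc3)c3ccccc3)C[C@@H]1O2`. On the left, the substrate carries an amide whose nitrogen holds a methylene group. That methylene holds the alkyne carbon C6, and C6 is triple-bonded to the terminal carbon C8, which bears one hydrogen. The amide carbonyl hangs on a ring system with a phenyl group and, on its ring nitrogen, a diphenylmethyl group. The cyclohexyl azide has three nitrogens in a row: N4 on the ring carbon, N3 in the middle with the formal positive charge, and N1 at the far end with the formal negative charge. On the right, C8-N1 is a new bond and C6-N4 is a new bond. The result is a five-membered ring of two carbons and three nitrogens, with the cyclohexyl group on one ring nitrogen and the methylene arm on the neighbouring ring carbon.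

Read left to right, the step is a cycloaddition of an azide to a terminal alkyne that gives the 1,5-triazole.

The forecaster saw the drawings, the changing bonds, the method and the questions, and no number. The forecaster reasoned that an amide one methylene away from the alkyne would give it only a mild inductive pull. The forecaster judged the azide to be a plain secondary alkyl azide with only slight orbital help to offer. The barrier should therefore stay close to that of the parent azide and alkyne reaction, set mainly by the cost of bending both partners. Bringing substituted N4 up to substituted C6 should add some further cost. The forecaster also argued that the azide could lie against the amide hydrogen and the large aromatic surface. Part of that binding would be lost at the transition state. For the forming bonds, the forecaster reasoned that C8 carried only hydrogen and could approach the unhindered N1 closely, so C8-N1 should be the more advanced bond. The forecaster expected C6-N4 to lag, since it would join two substituted centres with the cyclohexyl group pressing against the methylene arm.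

Now the calculation. Both energies and geometries are those of OrbMol v2, which is a neural network potential. The potential approximates ωB97M-V/def2-TZVPD. Geometries and energies both carry a correction from a small network taught on similar steps at the potential's target DFT level. Values are gas-phase electronic energy, counted from the partners' complex.

How high is the climb? The step faces a 24.0 kcal/mol barrier. The blind guess of 25.0 kcal/mol for the barrier turned out 1.0 kcal/mol too high. The step as a whole comes with a reaction energy of -70.8 kcal/mol from the first minimum to the last. Just one starting conformer and arrangement of the partners was followed.

In the product the new ring bonds stand at C8-N1 at 1.36 Å at the path's product end and C6-N4 at 1.35 Å at the product end.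

Next, the saddle point itself. GFN2-xTB yielded both the charges and the Wiberg bond orders. The alkyne carbons there have a bond order of 2.58 for C8-C6 at the saddle point. The azide nitrogens have a bond order of 1.48 for N4-N3 alongside a bond order of 2.05 for N3-N1. Between the partners the optimised structure shows a bond order of 0.30 for C8-N1 and a bond order of 0.24 for C6-N4.

And the distances between those atoms? The terminal carbon and the terminal nitrogen stand with C8-N1 at 2.10 Å at the saddle point. The guess of 2.03 Å for C8-N1 turned out 0.07 Å too short. Across the forming ring, the substituted atoms show a C6-N4 separation of 2.17 Å at the saddle point. The guess of 2.25 Å for C6-N4 came out 0.08 Å too long.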